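Two bonds have to break in `C[C:7]1(C)[CH2:5][N:2](c2ccc(C#N)cc2)[C:9]1=O>>C[C:7](C)=[CH2:5].N#Cc1ccc([N:2]=[C:9]=O)cc1`: C7-C9 and C5-N2. No new pair of atoms gets joined. C7-C5 rises to a double bond, and N2-C9 rises to a double bond. I look at the reactant, `C[C:7]1(C)[CH2:5][N:2](c2ccc(C#N)cc2)[C:9]1=O`, once more. It holds a four-membered ring. C7 carries the two methyl groups, C5 is the methylene, C9 carries the carbonyl oxygen, and N2 carries the aryl ring with its cyano group. The two pieces that leave are `C=C(C)C` and `N#Cc1ccc(N=C=O)cc1`.

The step drawn here, read from left to right, is a [2+2] cycloreversion of a beta-lactam to an alkene and an isocyanate.

So I have one step to price. How high is its saddle point? And what do I mean by the barrier, when several kinds of energy are open to me? I pin down my convention now. The level is ωB97M-V/def2-TZVP//B3LYP-D3(BJ)/def2-SVP in the gas phase, the energies are given in electronic energy and a barrier is counted from the reactant at its lowest located minimum, unless something else is named.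

I start with the bare electronic energy. The saddle point carries a 59.7 kcal/mol barrier in electronic energy above the reactant at its lowest located minimum at ωB97M-V/def2-TZVP//B3LYP-D3(BJ)/def2-SVP in the gas phase.

What does zero-point energy do to that figure? I add it and move on. Next on my list stands a 56.6 kcal/mol barrier in electronic energy with zero-point energy above the reactant at its lowest located minimum at ωB97M-V/def2-TZVP//B3LYP-D3(BJ)/def2-SVP in the gas phase.

Where does enthalpy place the saddle point? I define my term before I use it. The enthalpy of activation is the difference in enthalpy between the saddle point and the reactant, each taken as electronic energy plus zero-point energy plus thermal energy and the pressure-volume term. With that settled, I note a 57.0 kcal/mol barrier in enthalpy above the reactant at its lowest located minimum at ωB97M-V/def2-TZVP//B3LYP-D3(BJ)/def2-SVP in the gas phase.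

And free energy? I take every mode as harmonic for now. Here I write down a 55.4 kcal/mol barrier in free energy (harmonic, 1 atm) above the reactant at its lowest located minimum at ωB97M-V/def2-TZVP//B3LYP-D3(BJ)/def2-SVP in the gas phase.

What happens when the low modes get their own treatment? I redo that one entry. The step now has a 56.0 kcal/mol barrier in free energy (low modes after Grimme, 1 atm) above the reactant at its lowest located minimum at ωB97M-V/def2-TZVP//B3LYP-D3(BJ)/def2-SVP in the gas phase.

Does the standard state touch these free energies? I move both of them to the molar standard state and look again. With harmonic modes I write a 55.4 kcal/mol barrier in free energy (harmonic, 1 M) above the reactant at its lowest located minimum at ωB97M-V/def2-TZVP//B3LYP-D3(BJ)/def2-SVP in the gas phase. With the low modes treated apart I write a 56.0 kcal/mol barrier in free energy (low modes after Grimme, 1 M) above the reactant at its lowest located minimum at ωB97M-V/def2-TZVP//B3LYP-D3(BJ)/def2-SVP in the gas phase.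

That leaves the end of the path. Where does the step lead?

The path closes with a reaction energy of 14.2 kcal/mol in electronic energy between the minima at the two ends of the path at B3LYP-D3(BJ)/def2-SVP in the gas phase.

The same path shows a reaction energy of 15.8 kcal/mol in electronic energy between the minima at the two ends of the path at ωB97M-V/def2-TZVP//B3LYP-D3(BJ)/def2-SVP in the gas phase.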